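Both reactions start from the same kind of open cation, a central positive carbon carrying two vinyl arms, and both end by closing a five-membered ring. The methoxymethyl case, with the atoms numbered, is drawn as `COC[C+]([CH:4]=[CH2:9])[CH:3]=[CH2:8]>>COCC1=[CH:3][CH2:8][CH2:9][CH+:4]1`. The outer ends C8 and C9 join, C9-C8 is the new bond, C3-C8 and C9-C4 drop to single bonds, and the bond from the central carbon to C3 rises to a double bond. In the drawn product the positive charge sits on C4.

What I change is the one group on the central carbon: methoxymethyl in `[CH2:9]=[CH:4][C+]([CH:3]=[CH2:8])COC`, 4-fluorophenyl in `[CH2:9]=[CH:4][C+]([CH:3]=[CH2:8])c1ccc(F)cc1`. No bond forms or breaks at that carbon. It is joined to C3 and C4, and it stands two bonds away from C8 and C9. Does a swap at that position change the barrier to ring closure? Does the transition state come at the same point on the path? Where does each reaction end up?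

Start with the energies. Unless something else is named, an energy here is an electronic energy at ωB97M-V/def2-TZVP on geometries from B3LYP-D3(BJ)/def2-SVP in the gas phase and a barrier is counted from the reactant at its lowest located minimum. For the pair of barriers, from the 4-fluorophenyl member to the methoxymethyl member the barrier in electronic energy above the reactant at its lowest located minimum at ωB97M-V/def2-TZVP//B3LYP-D3(BJ)/def2-SVP in the gas phase goes down by 5.6 kcal/mol, from 12.4 kcal/mol to 6.8 kcal/mol.

Next, the transition states, looking at each member in turn. The bond orders are of Wiberg's kind, in the IAO basis and the charges are IAO charges, at B3LYP-D3(BJ)/def2-SVP. How far along the path has each ring closure come at its saddle point? The transition state of the methoxymethyl member is early, and the transition state of the 4-fluorophenyl member is central.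

What do the two joining atoms carry at that point? Starting with the one end, the charge on C9 at the transition state of the 4-fluorophenyl member, -0.18 e, and that at the transition state of the methoxymethyl member, -0.17 e, are about the same. At the other end, the methoxymethyl member has a charge of -0.16 e on C8 at the transition state of the methoxymethyl member, and the 4-fluorophenyl member shows a charge of -0.18 e on C8 at the transition state of the 4-fluorophenyl member.

Now the finished rings, `COCC1=CCC[CH+]1` and `Fc1ccc(C2=CCC[CH+]2)cc1`. What does each closure give back relative to its open cation? In the calculation, the reaction energy in electronic energy between the reactant and the product, each at its lowest located minimum at ωB97M-V/def2-TZVP//B3LYP-D3(BJ)/def2-SVP in the gas phase for the methoxymethyl member, -22.6 kcal/mol, is lower than that for the 4-fluorophenyl member, -12.3 kcal/mol.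

For a second reading of the barriers, the barrier in electronic energy above the reactant at its lowest located minimum at B3LYP-D3(BJ)/def2-SVP in the gas phase for the 4-fluorophenyl member, 14.9 kcal/mol, is higher than that for the methoxymethyl member, 8.6 kcal/mol.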